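`C/[CH:1]=[CH:2]\O.C[CH2:7][O:3]N`

Question: how high is the barrier for adding the C7-O3 bond of `CCON` across the C2-C1 double bond of `C/C=C\O`, and what does the transition state look like?

The forecaster could see the drawn structures, the list of bonds that change, the level and the medium, and it saw no number of the calculation. The structures themselves say this much. In the labelled reactants `C/[CH:1]=[CH:2]\O` and `C[CH2:7][O:3]N`, C1 bears a methyl group and C2 bears the hydroxyl group. C7 is the methylene carbon of an ethyl group, and O3 carries an amino group. In the product `C[C@@H:1]([O:3]N)[C@H:2](O)[CH2:7]C` there is one molecule. C7-C2 forms, O3-C1 forms, and C7-O3 breaks. The four reacting atoms C1, C2, C7 and O3 make up a ring of four atoms at the transition state.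

The forecaster reasoned that no charge was separated and no catalyst was at hand, so that two bonds would have to form and one would have to break within a four-membered arrangement. It expected poor orbital overlap there. The forecaster thought that a strong carbon-oxygen single bond would have to be stretched against little bonding in return. In the forecaster's view the hydroxyl group made C1 the electron-rich carbon, so that the polarity of the enol should work against sending C7 to C2 and O3 to C1. The forecaster judged that the amino group would make O3 a moderate nucleophile at best. From all this the forecaster expected the barrier to stand above those of pericyclic reactions. On geometry, the forecaster expected the breaking bond to be stretched well past its normal length, and it expected the forming bond from O3 to C1 to be of like length. The forecaster argued that the broken bond was strong and the new bonds would be only partly made, so that the transition state should be central.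

Now the calculated geometry. The saddle point shows 2.40 Å for C7-C2 and 1.98 Å for O3-C1 and 2.19 Å for C7-O3 at the transition state. Of the two bonds to oxygen, O3-C1 at the transition state, 1.98 Å, is shorter than C7-O3, 2.19 Å.

How far has each bond changed there? On definitions: the charges are IAO charges and the bond orders are of Wiberg's kind, in the IAO basis, at B3LYP-D3(BJ)/def2-SVP on the data set's geometries. The calculation gives a C7-O3 bond order of 0.38 at the transition state and a C2-C1 bond order of 1.43. For the two new bonds, the bond order of C7-C2 at the transition state, 0.37, and that of O3-C1, 0.38, are about the same. As shares of the whole change: C7-C2 stands at 38% of its change in bond order at the transition state, O3-C1 stands at 40% of its change in bond order, and C7-O3 stands at 61% of its change in bond order. Over the ring, on average the three forming and breaking bonds stand at 46% of their change in bond order. The calculation puts a charge of -0.40 e on O3 and a charge of -0.19 e on C7.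

Then the energies, and a word on convention: what follows is electronic energy at B3LYP-D3/TZVP in the gas phase wherever nothing else is named, with each barrier counted from the separate reactants, each as the data set optimised it on its own. The RGD1 data set reports no path followed from this saddle point at a DFT level; it assigned the saddle point to this reaction with a trained classifier; the energies, at B3LYP-D3/TZVP, are the set's own, and the bond orders and charges are ours, at B3LYP-D3(BJ)/def2-SVP on the set's geometries. For the forward direction the calculation gives a barrier in electronic energy at B3LYP-D3/TZVP in the gas phase (above the separate reactants, each as the data set optimised it on its own) that comes to 67.5 kcal/mol. For the balance of the two sides it gives a reaction energy in electronic energy at B3LYP-D3/TZVP in the gas phase (between the molecules of the two sides, each as the data set optimised it on its own) that comes to -20.5 kcal/mol. For the way back it gives a reverse barrier in electronic energy at B3LYP-D3/TZVP in the gas phase (above the product as the data set optimised it on its own) that comes to 88.0 kcal/mol.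

The verdicts come item by item. On the barrier: the blind forecast of 58.0 kcal/mol for the barrier in electronic energy at B3LYP-D3/TZVP in the gas phase (above the separate reactants, each as the data set optimised it on its own) lies 9.5 kcal/mol under the calculated value. On the forming bond to oxygen: the blind forecast of 2.00 Å for O3-C1 at the transition state is 0.02 Å longer than the calculated value and counts as a hit. On the breaking bond: the forecast of 2.05 Å for C7-O3 is 0.14 Å shorter than the calculated value and counts as a hit. On the position of the transition state: the blind forecast that the transition state would be central holds: this is a central transition state.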